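`CC(C)(C)[CH2:3][CH2:8][N+:4](C)(C)[O-:9]`

On C3 of the reactant sits a tert-butyl group, along with H3 and one further hydrogen. Next to it, C8 is a methylene carbon joined to N4. N4 carries two methyl groups and O9, with a formal plus charge on N4 and a formal minus charge on O9. That makes `CC(C)(C)[CH2:3][CH2:8][N+:4](C)(C)[O-:9]` an amine oxide, neutral overall, with both formal charges inside one molecule and on adjacent atoms. The whole step as drawn: `CC(C)(C)[CH2:3][CH2:8][N+:4](C)(C)[O-:9]>>CC(C)(C)[CH:3]=[CH2:8].C[N:4](C)[OH:9]`. The step drawn here, read from left to right, is a Cope elimination. One molecule is on the left and two are on the right. Five atoms carry the change: H3, C3, C8, N4 and O9. H3 changes partner, from carbon to oxygen: the H3-C3 bond breaks and the H3-O9 bond forms, in the same step. The C8-N4 bond breaks too, and that is what separates the nitrogen fragment from the carbon chain. C3-C8 rises to a double bond. The new alkene `[CH2:8]=[CH:3]C(C)(C)C` has a terminal methylene at C8, and C3 now bears the tert-butyl group and one hydrogen. In `C[N:4](C)[OH:9]`, N4 is a neutral amine nitrogen and O9 now bears the former H3. Neither product carries a formal charge. Measured from the reactant at its lowest located minimum, the two barriers share one level, B3LYP-D3(BJ)/def2-SVP, which also gave geometries and harmonic frequencies; the gas counts as ideal, 1 atm, 298.15 K; in this class one molecule passes through the saddle point. Zero-point energy, thermal enthalpy and entropy all change on the way up; the first two changes, and minus the temperature times the third, make the electronic barrier a free energy of activation. In electronic energy the barrier is 18.2 kcal/mol, in free energy 14.4 kcal/mol: this step's correction comes to -3.8 kcal/mol. Among 86 steps of this class the correction runs from -5.5 kcal/mol to -3.5 kcal/mol in four cases of five, with -4.5 kcal/mol as its median; the step told here lies inside that range. An estimate for a further step of the class: its electronic barrier with 4.5 kcal/mol taken off, give or take 1.0 kcal/mol; at least four counted steps in five bear that out. Here: 18.2 kcal/mol less 4.5 kcal/mol leaves 13.7 kcal/mol, against 14.4 kcal/mol computed: 0.7 kcal/mol apart, inside the margin. This step's electronic barrier is better taken from ωB97M-V/def2-TZVP, which on the same geometries gives 27.6 kcal/mol.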